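Bonds to make and break in `C[C:7]1(C)[C:5](=O)[O:9][C@@H:4]1c1ccccc1Cl>>C[C:7](C)=[CH:4]c1ccccc1Cl.O=[C:5]=[O:9]`: C7-C5 breaks, C4-O9 breaks, and no atom pair on the product side is a new one.

As drawn, from left to right, this step is a loss of carbon dioxide from a beta-lactone ([2+2] cycloreversion to an alkene).

Notes on the left side first. The reactant, `C[C:7]1(C)[C:5](=O)[O:9][C@@H:4]1c1ccccc1Cl`, is a four-membered ring of three carbons and one oxygen. Ring connections: C4 to O9, O9 to C5, C5 to C7, and C7 back to C4. C5 is the carbonyl carbon, with a doubly bonded oxygen outside the ring and ring atom O9 as its other oxygen. C7 carries two methyl groups. C4 carries one hydrogen and a chlorophenyl ring, with the chlorine on the ring carbon next to the point of attachment; C4 is also the one stereocentre drawn in the reactant.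

Right side: two separate molecules. `C[C:7](C)=[CH:4]c1ccccc1Cl` is an alkene in which C7-C4 rises to a double bond, with the two methyl groups at one end and the hydrogen and the chlorophenyl ring at the other. Its drawing has no stereocentre. `O=[C:5]=[O:9]` is carbon dioxide, where O9-C5 rises to a double bond, giving C5 two double bonds to oxygen: one to O9, one to the old carbonyl oxygen.

By reaction energy is meant the difference between the separate, relaxed molecules of the two sides; the comparison is of electronic energies in the gas phase; the two levels differ in how the energy is computed, not in the structures: the geometries are those of B3LYP-D3(BJ)/def2-SVP. This step's reaction energy reads -8.0 kcal/mol at B3LYP-D3(BJ)/def2-SVP and -14.7 kcal/mol at B3LYP-D3(BJ)/def2-TZVP: a shift of -6.7 kcal/mol. Over 172 counted steps of this class, shifts run from -6.7 kcal/mol to -5.1 kcal/mol in eight cases of ten, with a median of -6.0 kcal/mol; among those counted, this step lies at the lower end of that span. As to a further step of the class, the estimate of the reaction energy at B3LYP-D3(BJ)/def2-TZVP is the value at B3LYP-D3(BJ)/def2-SVP less 6.0 kcal/mol, usually to within 0.9 kcal/mol, that span's farthest reach from its median; such a margin covers the move from one level to the other and says nothing of the error left at the second. This step by the rule: -8.0 kcal/mol less 6.0 kcal/mol comes to -14.0 kcal/mol, where B3LYP-D3(BJ)/def2-TZVP gives -14.7 kcal/mol; the two values lie 0.7 kcal/mol apart, inside the margin.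

How often such an estimate holds was counted on some computed cases of the class; for further cases it may hold less often.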